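`Cl[C:9]#[N+:3][O-:1].CO/[CH:8]=[CH:4]/C=O`

Let us take this cycloaddition slowly, and start with the bonds. Two bonds have to be made: C9-C4 forms, and O1-C8 forms. No bond is cut outright. What else changes in the drawing? C9-N3, a triple bond in the starting material, drops to a double bond, and C4-C8, the double bond of the alkene, drops to a single bond.

Now look at who brings what. The one partner is `Cl[C:9]#[N+:3][O-:1]`, a chain of three reacting atoms in which C9 carries the chlorine, N3 has the formal positive charge and O1 the formal negative one. The other partner is `CO/[CH:8]=[CH:4]/C=O`, where C8 bears the methoxy group and C4 bears the aldehyde group. Join the ends of the chain to the two alkene carbons and you get `CO[C@H:8]1[O:1][N:3]=[C:9](Cl)[C@@H:4]1C=O`, a ring of five atoms: C8, O1, N3, C9 and C4. So the chlorine-bearing carbon ends up next to the carbon with the aldehyde, and the oxygen ends up on the carbon that already holds a methoxy oxygen.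

That leaves you with three questions. How high is the climb? Where on the path does the transition state lie? And do the two new bonds change in one motion, or does one of them run in front of the other?

A word on conventions, so that you can read the numbers: the level is B3LYP-D3(BJ)/def2-SVP in the gas phase and the energies are given in electronic energy, unless something else is named; a barrier is counted from the complex of the two partners. Likewise, the bond orders are of Wiberg's kind, in the IAO basis and the charges are IAO charges.

Start at the reactant end of the path and look at the two gaps that must close, carbon to carbon and oxygen to carbon. In the calculation, at 4% of the stretch of the path in which the bonds change the electronic energy at B3LYP-D3(BJ)/def2-SVP in the gas phase is 6.4 kcal/mol above the complex of the two partners, with C9-C4 at 2.55 Å (bond order 0.07), O1-C8 at 2.60 Å (0.06).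

Where is the top? Walking on along the path, the transition state comes at 25% of the stretch of the path in which the bonds change. How is that position to be judged? Judged by how far the bond changes have come, the transition state is early. For the height of that top the computed profile has a barrier of 9.5 kcal/mol in electronic energy above the complex of the two partners at B3LYP-D3(BJ)/def2-SVP in the gas phase. Re-evaluating the energy on the same geometries yields a barrier of 12.5 kcal/mol in electronic energy above the complex of the two partners at ωB97M-V/def2-TZVP//B3LYP-D3(BJ)/def2-SVP in the gas phase.

Is there a resting place anywhere beyond the top, an intermediate with only one of the new bonds in it? Here the path has a single stage.

Now go past the summit and keep your eye on the same two distances, and on the energy relative to the starting complex. Ask yourself at this next stop how each of the two contacts compares with an ordinary single bond between those atoms. On the product side of the summit, at 73% of the stretch of the path in which the bonds change the electronic energy at B3LYP-D3(BJ)/def2-SVP in the gas phase is 16.6 kcal/mol below the complex of the two partners, with C9-C4 at 1.63 Å (bond order 0.87), O1-C8 at 1.95 Å (0.57).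

You now have both bonds at two places on the path, and you can set the pairs of lengths and bond orders side by side yourself. That brings you back to the third question, the one about sequence. There is a simple way to put a mark on each bond: ask where on the path it has come to the midpoint of its own change. For the carbon-carbon bond, C9-C4 reaches half of its change at 42% of the stretch of the path in which the bonds change. For the oxygen-carbon bond, O1-C8 reaches half of its change at 59% of that stretch. As for the sequence as a whole, along the path O1-C8 lags behind C9-C4.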